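`C[B:9](C)[C@H:1]1[CH:5]=[CH:6][CH:3]=[C:2]1c1cccc(C#N)c1>>C[B:9](C)[C@@H:5]1[CH:1]=[C:2](c2cccc(C#N)c2)[CH:3]=[CH:6]1`

`C[B:9](C)[C@H:1]1[CH:5]=[CH:6][CH:3]=[C:2]1Br>>C[B:9](C)[C@@H:5]1[CH:1]=[C:2](Br)[CH:3]=[CH:6]1`

Taken from left to right as drawn, the one reaction is a [1,5]-sigmatropic shift of a boryl group around a cyclopentadiene ring and so is the other.

Both the 3-cyanophenyl member and the bromo member are built on a five-membered carbon ring, running C1, C2, C3, C6, C5 and back to C1, with a dimethylboryl group on one ring carbon and a substituent on C2. On the left-hand side of each reaction, boron atom B9 is bonded to C1, and C1 is the ring carbon with four single bonds. On the right-hand side, B9 is bonded to C5, and C5 is the ring carbon with four single bonds. B9-C5 is a new bond on the right-hand side; B9-C1 is lost. Within the ring, C1-C2 rises to a double bond and C6-C3 rises to a double bond, while C5-C6 drops to a single bond and C3-C2 drops to a single bond. The one group that is changed is the substituent on C2. In the 3-cyanophenyl member, the atom bonded to C2 is a carbon of the phenyl ring, with the cyano group at the meta position of that ring; in the bromo member, it is the bromine atom itself. C2 is itself an atom whose ring bonds change, so the group stands on such an atom on both sides. On the left-hand side, C2 is directly bonded to C1, the carbon that holds B9. On the right-hand side, C1 stands between C2 and C5, the carbon that holds B9.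

A reaction energy is, for both members, the difference between the reactant and the product, each at its lowest located minimum, left-hand side subtracted from right-hand side; neither kind of energy has structures of its own: structures and harmonic frequencies are those of B3LYP-D3(BJ)/def2-SVP; only the kind of energy changes; level and medium stay B3LYP-D3(BJ)/def2-SVP and the gas phase; reaction energies are ranked with their signs, the more negative being the lower, and not ranked at 1.0 kcal/mol or less apart; each free energy is that of ideal gases at 1 atm and 298.15 K.

In electronic energy the reaction energy of the 3-cyanophenyl member is 2.6 kcal/mol and that of the bromo member 1.3 kcal/mol, so that the bromo member lies 1.3 kcal/mol lower.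

The reaction energies in free energy are 2.4 kcal/mol (the 3-cyanophenyl member) and 1.0 kcal/mol (the bromo member); the difference comes to 1.4 kcal/mol, and the lower value belongs to the bromo member.

On paper, the bromo member's reaction forwards and the 3-cyanophenyl member's backwards add up to an exchange, whose energy is the bromo member's reaction energy less the 3-cyanophenyl member's.

From electronic energy to free energy, -0.2 kcal/mol is the shift of the 3-cyanophenyl member's reaction energy and -0.3 kcal/mol that of the bromo member's; the difference reads -1.3 kcal/mol in electronic energy and -1.4 kcal/mol in free energy and so changes by 0.1 kcal/mol.

For 65 pairs from 50 reactions of the class, 0.3 kcal/mol is the median size of a difference's change, 0.3 kcal/mol that of a reaction energy's shift; in eight pairs out of ten the change is 0.7 kcal/mol or less; a lower member is named in electronic energy in 47 pairs; in free energy that member stays lower in 42, gives way in none, and the call is too close in 5; this pair is part of that count.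

For one more pair from the class, carry the difference in electronic energy over unchanged; eight times out of ten the difference in free energy lies within 0.7 kcal/mol of that; in 42 of the 47 ranked pairs the lower member stays the same; single reaction energies are shifted no more than differences in this class: 0.3 kcal/mol against 0.3 kcal/mol in the median; the accuracy of the harmonic treatment is not what these counts test.

In this pair the difference changes by 0.1 kcal/mol, within the rule's 0.7 kcal/mol; and the bromo member keeps the lower reaction energy from electronic energy to free energy.

How often such an estimate holds was counted on some computed cases of the class; for further cases it may hold less often.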